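`C/[CH:5]=[C:2](\F)[CH+][CH:6]=[CH2:4]`

Reading the drawing for groups: a methyl group sits on C5, a fluorine sits on C2 right next door, and C4 at the other end of the chain is a bare methylene with nothing on it beyond its two hydrogens: `C/[CH:5]=[C:2](\F)[CH+][CH:6]=[CH2:4]>>C[C@@H:5]1[CH2:4][CH+:6]C=[C:2]1F`. The step drawn here, read from left to right, is a 4 pi electrocyclic ring closure of a pentadienyl cation. Walk the chain from the methyl end: C5, C2, an unlabelled carbon, C6, C4, five carbons in a row, with the methyl group as a sixth carbon hanging off C5. C5 and C2 share a double bond, and so do C6 and C4. The unlabelled carbon between C2 and C6 bears one hydrogen and, as drawn, the formal positive charge. C5 carries one hydrogen beside its methyl group, C6 carries one hydrogen, and C2 has no hydrogen at all, with fluorine in that place. Across the C2-C5 double bond the methyl group and the fluorine stand cis as drawn, which puts the methyl group trans to the unlabelled carbon. The two chain ends are different: C4 is an unsubstituted methylene end, C5 a methyl-bearing one. C4-C5 forms, the one new bond, joining those ends. C4-C6 drops to a single bond. C2-C5 drops to a single bond. The product holds a five-membered ring of carbons. In it C5 is a saturated stereocentre with its hydrogen and its methyl group, drawn with one definite configuration, and C4 is a ring methylene. The double bond now runs from C2, still bearing fluorine, to the unlabelled carbon, and the formal positive charge is drawn on C6. On geometries from B3LYP-D3(BJ)/def2-SVP throughout: electronic energies in the gas phase, with barriers from the reactant at its lowest located minimum. At M06-2X/def2-TZVP this step's barrier is 13.6 kcal/mol, at ωB97M-V/def2-TZVP 12.0 kcal/mol: a move by -1.6 kcal/mol. Among the 188 steps of its class computed alike the median move is -1.2 kcal/mol; between -1.7 kcal/mol and -0.8 kcal/mol lie eight of ten: this step lies inside that span. The barrier at M06-2X/def2-TZVP with the class's median added came within 0.5 kcal/mol of the barrier at ωB97M-V/def2-TZVP in eight of ten or more of these steps: allow for as much on a next step of the class. For this step the sum is 12.4 kcal/mol and the barrier at ωB97M-V/def2-TZVP 12.0 kcal/mol: 0.4 kcal/mol apart, within the allowance; with nothing added the two barriers lie 1.6 kcal/mol apart; this step is one of the 188 steps counted.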